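Bonds to account for in `C[c:2]1[n:9][cH:5][cH:6][n:4][n:3]1.C[CH:1]=[CH2:8]>>C[C@@:2]12[N:9]=[CH:5][C@@H:6]([N:4]=[N:3]1)[C@H:1](C)[CH2:8]2`: C2-C8 forms, C6-C1 forms, and no bond breaks outright. Every other change stays inside the two starting molecules as a change of drawn bond order.

The azine is `C[c:2]1[n:9][cH:5][cH:6][n:4][n:3]1`: a six-membered ring of three nitrogens and three carbons, with N3, N4 and N9 as the nitrogens and C2, C5 and C6 as the carbons. The ring runs C2, N3, N4, C6, C5, N9 and back to C2, so N3 and N4 are neighbours and N9 stands alone between C2 and C5. The alkene is `C[CH:1]=[CH2:8]`, three carbons long: C1 and C8 carry the double bond, C8 is the methylene end, and C1 is the carbon with the methyl group. The product is `C[C@@:2]12[N:9]=[CH:5][C@@H:6]([N:4]=[N:3]1)[C@H:1](C)[CH2:8]2`.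

The step drawn here, read from left to right, is a Diels-Alder reaction of an azine with an alkene.

C2 and C6 stand opposite each other in the ring, with N3 and N4 on one side and N9 and C5 on the other. Now what each reacting atom bears. C2 carries the methyl group of the azine and stands between the two nitrogens N3 and N9. C6 carries a hydrogen, with N4 on one side and C5 on the other. C8 carries two hydrogens and has C1 as its only carbon neighbour. C1 carries one hydrogen and the methyl group of the alkene. As drawn, the new bonds join the methyl-bearing ring carbon C2 to the methylene end C8, and the hydrogen-bearing ring carbon C6 to the methyl-bearing C1.

Inside the azine, C2-N3 drops to a single bond, N4-C6 drops to a single bond, and N3-N4 rises to a double bond. On the other side of the ring, C2-N9 drops to a single bond, C5-C6 drops to a single bond, and N9-C5 rises to a double bond. In the alkene, C8-C1 drops to a single bond.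

The product therefore has C2 and C6 as bridgeheads joined by three two-atom bridges: N3 and N4 with their double bond, N9 and C5 with theirs, and C8 and C1, now saturated. Each pair of bridges makes a six-membered ring. C2 ends up bonded to its methyl carbon, N3, N9 and C8; C6 to its hydrogen, N4, C5 and C1. C1 keeps its methyl group and C8 stays a methylene. The drawn product has three stereocentres, at C2, C6 and C1.

How far a bond has come means the share that it has made of its change in Wiberg bond order between the path's two ends; energies are electronic, at B3LYP-D3(BJ)/def2-SVP, in the gas phase, counted from the complex of the two partners. 21.4 kcal/mol is the barrier, -10.0 kcal/mol the reaction energy. The saddle point has C2-C8 at 2.11 Å (bond order 0.41) and C6-C1 at 2.15 Å (bond order 0.38). On the mean the two forming bonds have come 42% of their way at the saddle point; the 422 steps of its class computed alike show a median of 42%, eight of ten between 39% and 45%: this step lies inside that span. Cut in two at their median reaction energy, -5.7 kcal/mol, these steps part so: the more downhill half has its saddle points at a median of 41%, the other half at 44%: in this class the bonds have come less far at the saddle points of the more downhill steps; this step is of the more downhill half. The 167 classes computed alike, cut in three by their median reaction energies: in the most downhill third (-107.9 kcal/mol to -35.0 kcal/mol) the classes' saddle points lie at a median of 26%, in the middle third at 39%, in the third at the uphill end (-7.8 kcal/mol to +38.4 kcal/mol) at 51%; this step's class, at -5.7 kcal/mol, is of the last third; for related steps textbooks know this direction, the more downhill the earlier the saddle point, as the Hammond postulate. Eight of ten or more of the steps of this step's class keep within 3 points of its median; allow for as much on a next step of the class; less far the more downhill that next step is. B3LYP-D3(BJ)/def2-SVP puts this step's reaction energy too high: on the same geometries ωB97M-V/def2-TZVP gives -15.4 kcal/mol. At ωB97M-V/def2-TZVP the median reaction energy for this step's class would be about -12 kcal/mol in place of -5.7 kcal/mol.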